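`F[C:3]([CH:10]=[C:2]=[O:9])=[O:7].CO[C:1]#[CH:6]`

A fluorine atom and the oxygen O7 sit on C3, and a methoxy group sits on C1, in the reaction as drawn: `F[C:3]([CH:10]=[C:2]=[O:9])=[O:7].CO[C:1]#[CH:6]>>CO[c:1]1[o:7][c:3](F)[cH:10][c:2](=[O:9])[cH:6]1`. The step drawn here, read from left to right, is a [4+2] cycloaddition of an alpha-oxoketene with an alkyne to a 4H-pyran-4-one.

What is the molecule that carries the fluorine? `[O:9]=[C:2]=[CH:10][C:3](=[O:7])F` is a ketene and an acyl fluoride in one molecule. Its chain runs from O9 through C2 and C10 to C3. C2 bears O9 and is joined to C10. C10 bears one hydrogen and stands between C2 and C3. C3 bears the fluorine and O7.

And the other molecule? `[CH:6]#[C:1]OC` is an alkyne, with its triple bond between C1 and C6. C1 bears the methoxy group through the oxygen of that group. C6 is the terminal carbon and bears one hydrogen.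

Which bonds are new? Two bonds form. O7-C1 joins the acyl oxygen to the alkyne carbon with the methoxy group. C2-C6 joins the central ketene carbon to the terminal alkyne carbon. So each end of the alkyne meets one end of the four-atom chain O7, C3, C10, C2. No bond breaks as drawn.

Which groups stand beside the two new bonds? O7-C1 has the methoxy group on C1 and the fluorine on C3, the neighbour of O7. C2-C6 has O9 on C2 and one hydrogen on C6.

What becomes of the bonds already present? O7-C3 drops to a single bond. C3-C10 rises to a double bond. C10-C2 drops to a single bond. C1-C6 drops to a double bond. O9 remains on C2 as a carbonyl oxygen, drawn with a double bond on both sides of the arrow.

What does the product look like? It holds a six-membered ring with one oxygen in it. Going round, the ring runs O7, C1, C6, C2, C10, C3 and back to O7. The methoxy group stands on C1 and the fluorine on C3, the two ring neighbours of O7. O9 stands on C2, whose ring neighbours are C6 and C10, and these two carbons each keep their one hydrogen.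

A bond's progress is the share made of its change in Wiberg bond order from end to end of the path; the energies, electronic, in the gas phase, at B3LYP-D3(BJ)/def2-SVP, count from the complex of the two partners. 7.1 kcal/mol up to the saddle point, -53.8 kcal/mol from end to end of the path. At the saddle point O7-C1 measures 2.72 Å (bond order 0.01) and C2-C6 measures 2.15 Å (bond order 0.28).

The 244 steps of its class, computed alike, have a median of 24% for how far the two forming bonds have come at the saddle point, and eight of ten lie between 15% and 27%; here it is 13% on the mean: this step lies under the lower end of that span. These steps split at their median reaction energy, -58.4 kcal/mol: the more downhill half has its saddle points at a median of 23%, the other half at 25%: in this class the bonds have come less far at the saddle points of the more downhill steps; this step is of the less downhill half. From class to class: of the 154 classes computed alike, the third whose median reaction energies are the most downhill (-108.0 kcal/mol to -35.0 kcal/mol) has its classes' saddle points at a median of 26%, the middle third 39%, the third at the uphill end (-10.0 kcal/mol to +38.3 kcal/mol) 51%; this step's class, at -58.4 kcal/mol, is of the first third; for related steps textbooks know this direction, the more downhill the earlier the saddle point, as the Hammond postulate. Of every 100 steps of this step's class 0 have the bond in O7-C1's place further along at the saddle point, 67 the one in C2-C6's place, and in 33 the two are level or no call can be made; in this step C2-C6 is the further along. Eight of ten or more of the steps of this step's class keep within 9 points of its median; allow for as much on a next step of the class; less far the more downhill that next step is.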